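How does this ring come apart into two molecules, and how high is the climb?

Let us start at the reactant end of the path, with the molecule itself, `CC(C)(C)[C@@H:1]1[O:6][C:4](=O)[C:3]1(C)C`. It holds a four-membered ring. Take your time and walk round that ring by its labels: C1 carries a hydrogen and a tert-butyl group, O6 is the ring oxygen, C4 is the carbonyl carbon, and C3 carries two methyl groups. The ring bonds are C1-O6, O6-C4, C3-C4 and C3-C1.

Now put the whole step in front of you, as drawn: `CC(C)(C)[C@@H:1]1[O:6][C:4](=O)[C:3]1(C)C>>CC(C)(C)[CH:1]=[O:6].C[C:3](C)=[C:4]=O`. As drawn, from left to right, this step is a [2+2] cycloreversion of a beta-lactone to a ketene and a carbonyl compound.

Read the two sides against each other, atom by atom. On the right of the arrow stand two separate molecules: `CC(C)(C)[CH:1]=[O:6]`, which keeps C1, O6 and the tert-butyl group, and `C[C:3](C)=[C:4]=O`, which keeps C3, C4, the carbonyl oxygen and the two methyl groups. So the ring is cut into two pairs of atoms. C3-C1 breaks. O6-C4 breaks. These two bonds share no atom, and they stand opposite each other in the ring. C1-O6 rises to a double bond, the carbonyl of the aldehyde. C3-C4 rises to a double bond, the one in the ketene. All four ring bonds therefore take part in this step.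

That leaves three things open. Where on the path does the transition state lie? How high is the barrier? And do the two breaking bonds change together or one after the other?

To walk the path we need to agree on what the numbers mean. For the energies, barriers are counted from the minimum at the reactant end of the path; unless something else is named they are given in electronic energy, in the gas phase, at B3LYP-D3(BJ)/def2-SVP. For the bonds, the bond orders are of Wiberg's kind, in the IAO basis.

Look now at the two ring bonds that break. 50% into the stretch of the path in which the bonds change, the electronic energy at B3LYP-D3(BJ)/def2-SVP in the gas phase stands at 47.0 kcal/mol above the minimum at the reactant end of the path; C3-C1 is 2.10 Å long (bond order 0.59), O6-C4 is 1.64 Å long (0.67).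

Next, ask of each breaking bond where on the path it goes through its change. C3-C1 reaches half of its change at 58% of the stretch of the path in which the bonds change; O6-C4 reaches half of its change at 58% of that stretch. Along the path the bonds change in one stage.

Where, then, does the top of the climb stand? The transition state lies at 68% of the stretch of the path in which the bonds change, and judged by how far the bond changes have come, the transition state is late. O6-C4 and C3-C1 are about equally far along at the transition state.

In the calculation, the climb to that transition state comes out as a 55.2 kcal/mol barrier in electronic energy above the minimum at the reactant end of the path at B3LYP-D3(BJ)/def2-SVP in the gas phase. Beside it stands a 59.7 kcal/mol barrier in electronic energy above the minimum at the reactant end of the path at ωB97M-V/def2-TZVP//B3LYP-D3(BJ)/def2-SVP in the gas phase.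

Go one stop beyond the transition state, and look at the same two ring bonds once more. 74% into the stretch of the path in which the bonds change, the electronic energy at B3LYP-D3(BJ)/def2-SVP in the gas phase stands at 54.2 kcal/mol above the minimum at the reactant end of the path; C3-C1 is 2.30 Å long (bond order 0.22), O6-C4 is 1.99 Å long (0.23).

Note that the point at 74% of that stretch is not the path's end: its energy stands 29.2 kcal/mol above the minimum at the product end of the path. The calculation gives a reaction energy of 25.0 kcal/mol in electronic energy between the minima at the two ends of the path at B3LYP-D3(BJ)/def2-SVP in the gas phase.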